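`Fc1cccc([N:8]=[N+:1]=[N-:9])c1.C[C:3]#[C:7]C(F)(F)F`

Reading the drawing first. N8 is the azide nitrogen that carries the fluorophenyl ring, with the fluorine meta to it, and N9 is the bare terminal nitrogen at the other end of the chain through N1. On the alkyne, C3 bears a methyl group and C7 bears a trifluoromethyl group. The whole step as drawn: `Fc1cccc([N:8]=[N+:1]=[N-:9])c1.C[C:3]#[C:7]C(F)(F)F>>C[c:3]1[n:8](-c2cccc(F)c2)[n:1][n:9][c:7]1C(F)(F)F`. N8-C3 forms and N9-C7 forms, which puts the methyl group on the carbon next to the aryl-bearing nitrogen. The product holds a five-membered ring of three nitrogens and two carbons. As drawn, from left to right, this step is a 1,3-dipolar cycloaddition of an azide to an alkyne.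

What should the climb cost, going by the structures alone? The forecaster reasoned that the azide has to bend on the way to the saddle point and that both partners lose some conjugation there, which is mistaken for the alkyne, whose triple bond is not conjugated to begin with. It expected the single trifluoromethyl group to bring the barrier somewhat below that of an alkyne with two plain alkyl groups. For the overall energy, the forecaster argued that two pi bonds are traded for two sigma bonds, and that the reaction should release a great deal of energy. It expected the neighbouring methyl and aryl groups to trim that release slightly.

Time for energies. Energies are given in electronic energy at ωB97M-V/def2-TZVP//B3LYP-D3(BJ)/def2-SVP in the gas phase and a barrier is counted from the separated molecules, unless something else is named. The saddle point of this step stands at a barrier that comes to 18.7 kcal/mol in electronic energy above the separated molecules at ωB97M-V/def2-TZVP//B3LYP-D3(BJ)/def2-SVP in the gas phase. The blind forecast of 21.5 kcal/mol for the barrier in electronic energy above the separated molecules at ωB97M-V/def2-TZVP//B3LYP-D3(BJ)/def2-SVP in the gas phase came out 2.8 kcal/mol too high.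

Now the starting point of that count. With the complex as zero, the same saddle point stands at a barrier that comes to 24.1 kcal/mol in electronic energy above the complex of the two partners at ωB97M-V/def2-TZVP//B3LYP-D3(BJ)/def2-SVP in the gas phase. Counted from the complex of the two partners the barrier in electronic energy at B3LYP-D3(BJ)/def2-SVP in the gas phase is 7.5 kcal/mol higher than counted from the separated molecules. Keep basis-set superposition in mind: with a double-zeta basis, partners that sit close use each other's basis functions, so the complex and the saddle point both come out a few kcal/mol too low relative to the separated molecules.

On to the level of theory. The geometries stay fixed here, and only the method for the energy changes. Side by side, the barrier in electronic energy above the separated molecules in the gas phase, always with the saddle point and the minima on both sides as optimised at B3LYP-D3(BJ)/def2-SVP, comes to 13.4 kcal/mol at B3LYP-D3(BJ)/def2-SVP, 13.6 kcal/mol at PBE0-D3(BJ)/def2-SVP, 16.5 kcal/mol at PBE0-D3(BJ)/def2-TZVP, 17.4 kcal/mol at ωB97X-D/def2-SVP and 18.7 kcal/mol at ωB97M-V/def2-TZVP. Three shifts to keep in mind. First, with B3LYP-D3(BJ)/def2-SVP as the reference, PBE0-D3(BJ)/def2-SVP//B3LYP-D3(BJ)/def2-SVP moves the barrier, counted from the separated molecules, by no more than 0.2 kcal/mol, in electronic energy in the gas phase: the two values count as about the same. Next, with B3LYP-D3(BJ)/def2-SVP as the reference, PBE0-D3(BJ)/def2-TZVP//B3LYP-D3(BJ)/def2-SVP gives a barrier, counted from the separated molecules, that is 3.1 kcal/mol higher, in electronic energy in the gas phase. And the third: with B3LYP-D3(BJ)/def2-SVP as the reference, ωB97X-D/def2-SVP//B3LYP-D3(BJ)/def2-SVP gives a barrier, counted from the separated molecules, that is 4.0 kcal/mol higher, in electronic energy in the gas phase.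

Last, where the step leads. The path ends with a -63.7 kcal/mol reaction energy in electronic energy between the minima at the two ends of the path at B3LYP-D3(BJ)/def2-SVP in the gas phase. The same path has a -67.2 kcal/mol reaction energy in electronic energy between the minima at the two ends of the path at ωB97M-V/def2-TZVP//B3LYP-D3(BJ)/def2-SVP in the gas phase. The two sides also show a -72.6 kcal/mol reaction energy in electronic energy between the separate, relaxed molecules of the two sides at ωB97M-V/def2-TZVP//B3LYP-D3(BJ)/def2-SVP in the gas phase. The blind forecast of -53.0 kcal/mol for the reaction energy in electronic energy between the separate, relaxed molecules of the two sides at ωB97M-V/def2-TZVP//B3LYP-D3(BJ)/def2-SVP in the gas phase came out 19.6 kcal/mol too high.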